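Question: in the step drawn below, what happens to the bonds between the reactant end and the product end of the path, where does the transition state lie, and how high is the barrier?

Answer: the step as drawn is `c1coc([N+:6](=[CH2:9])[CH-:1]/[CH:7]=[CH:3]\[CH3:2])c1>>c1coc([N:6]([CH3:9])/[CH:1]=[CH:7]\[CH:3]=[CH2:2])c1`. In the reactant, N6 carries a formal positive charge and three substituents: a furan ring, the methylene carbon C9, to which it is double-bonded, and C1, which carries a formal negative charge. C1 is joined to C7, C7 is double-bonded to C3, and C3 carries the methyl carbon C2, which holds H2. The chain C2, C3, C7, C1, N6, C9 links the carbon that holds H2 to the carbon that takes it up. In the product, the former H2 stands on C9, N6 carries a methyl group, the furan ring and C1, and both formal charges are gone. C2 is now the end of a diene.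

At H2, two bonds change: H2-C2 breaks and H2-C9 forms. Along the chain, C2-C3 rises to a double bond, C3-C7 drops to a single bond, C7-C1 rises to a double bond and N6-C9 drops to a single bond. The step drawn here, read from left to right, is a [1,6] shift of hydrogen from a methyl group, cis to the dipole on the far carbon of the vinyl group, to the methylene end of a vinyl azomethine ylide, giving an N-methyl-1-aminodiene. Along the path the bonds change in one stage.

Two conventions come in here. Throughout, energies are given in electronic energy at B3LYP-D3(BJ)/def2-SVP in the gas phase and a barrier is counted from the minimum at the reactant end of the path, unless something else is named. Likewise, by bond order is meant the Wiberg bond order in the IAO basis.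

Where does the transition state lie? 30% of the stretch of the path in which the bonds change lies before the transition state. How high does the path climb to reach it? The calculation finds a barrier of 1.2 kcal/mol in electronic energy above the minimum at the reactant end of the path at B3LYP-D3(BJ)/def2-SVP in the gas phase, beside a barrier of 3.2 kcal/mol in electronic energy above the minimum at the reactant end of the path at ωB97M-V/def2-TZVP//B3LYP-D3(BJ)/def2-SVP in the gas phase.

Which distances do the atoms H2, C2 and C9 show on this stretch? Once 30% of the stretch of the path in which the bonds change lies behind, the electronic energy at B3LYP-D3(BJ)/def2-SVP in the gas phase has come to 1.2 kcal/mol above the minimum at the reactant end of the path; H2-C9 measures 1.62 Å (bond order 0.27), H2-C2 measures 1.22 Å (0.66). Is the transition state early or late? Early or late is judged here by the bond orders: on average the two forming and breaking bonds have come 24% of their way at the transition state (early under 40%, late over 60%), which makes it early; the place on the way, in per cent of the stretch, is a second measure.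

Then the bonds to read again are H2-C9 and H2-C2: once 73% of the stretch of the path in which the bonds change lies behind, the electronic energy at B3LYP-D3(BJ)/def2-SVP in the gas phase has come to 16.8 kcal/mol below the minimum at the reactant end of the path; H2-C9 measures 1.12 Å (bond order 0.83), H2-C2 measures 1.74 Å (0.11). From the point at 73% of that stretch the energy has 11.6 kcal/mol yet to fall to the minimum at the product end of the path. For the whole step the calculation gives a reaction energy that comes to -28.4 kcal/mol in electronic energy between the minima at the two ends of the path at B3LYP-D3(BJ)/def2-SVP in the gas phase.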